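How far has each of the two new ring bonds come by the time this step reaches its transition state?

The step is drawn as `O=[C:9]=[C:6](Cl)Cl.CCC[C:2]#[C:1]CC>>CCC[C:2]1=[C:1](CC)[C:6](Cl)(Cl)[C:9]1=O`. The step drawn here, read from left to right, is a [2+2] cycloaddition of a ketene with an alkyne to a cyclobutenone. Partner A is `O=[C:9]=[C:6](Cl)Cl`, which bears C6 and C9, and partner B is `CC[C:1]#[C:2]CCC`, which bears C1 and C2.

Reading the drawing, two bonds form: C6-C1 and C9-C2. C6-C9 drops to a single bond, and the triple bond C2-C1 ends as a double bond. The product holds a four-membered ring. On the reacting atoms, C9 carries the oxygen, C6 carries two chlorine atoms, C1 carries an ethyl group and C2 a propyl group. Partner A has two unlike ends, while the two ends of partner B differ only in their alkyl chains. Do the two new bonds advance at one pace, or does one of them come further than the other? Which partner gives electrons to the other, and what does it cost to bend each into shape?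

The calculation locates a saddle point with a single imaginary frequency of 95i cm-1, and its structure has lengths of 2.78 Å for C6-C1 and 1.74 Å for C9-C2 at the transition state. From here on, the bond orders are of Wiberg's kind, in the IAO basis and the charges are IAO charges, at B3LYP-D3(BJ)/def2-SVP. At the transition state, C6-C1 is less advanced than C9-C2, because the bond order of C9-C2 at the transition state, 0.54, is larger than that of C6-C1, 0.11. Measured as progress, C6-C1 has made 11% of its change in bond order at the transition state, and C9-C2 has made 53% of its change in bond order. The two forming bonds have made 32% of their change in bond order on average, and this is an early transition state. In the motion across the saddle point, C9-C2 makes up 93% of the stretching of the two forming bonds in the imaginary mode.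

As for the electrons, partner B has given up 0.35 e of charge at the transition state, and partner A has taken up 0.35 e of charge at the transition state.

The energies come next: unless the sentence names something else, read every energy as electronic energy at ωB97M-V/def2-TZVP on geometries from B3LYP-D3(BJ)/def2-SVP in the gas phase and every barrier as measured from the separated molecules. Among the frontier orbitals, the gap from the HOMO of partner B to the LUMO of partner A at B3LYP-D3(BJ)/def2-SVP, 4.1 eV, is smaller than the gap from the HOMO of partner A to the LUMO of partner B at B3LYP-D3(BJ)/def2-SVP, 7.7 eV. Bending each partner into its shape has a price, and the electronic distortion energy of partner A at B3LYP-D3(BJ)/def2-SVP in the gas phase, 27.4 kcal/mol, is larger than that of partner B, 6.8 kcal/mol. With the interaction between the partners included, the 27.4 kcal/mol of electronic energy to distort partner A, the 6.8 kcal/mol of electronic energy to distort partner B and the electronic interaction energy of -29.6 kcal/mol between them add up to the barrier of 4.6 kcal/mol in electronic energy above the separated molecules at B3LYP-D3(BJ)/def2-SVP in the gas phase. For the height of the step, the calculation gives a barrier of 10.2 kcal/mol at ωB97M-V/def2-TZVP//B3LYP-D3(BJ)/def2-SVP in the gas phase, in electronic energy, above the separated molecules. The step ends with a reaction energy of -58.9 kcal/mol at ωB97M-V/def2-TZVP//B3LYP-D3(BJ)/def2-SVP in the gas phase, in electronic energy, between the separate, relaxed molecules of the two sides.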